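Take the first reaction, `C=[C:4](C=O)/[C:8](C)=[N:11]/O>>C=[C:4](C=O)/[N+:11](O)=[C-:8]/C`, and beside it the second reaction, `C[C:3](C(N)[C:5](O)=[O:6])([OH:10])[CH2:2]O>>C[C:3](C(N)[C:5](O)([OH:6])[CH2:2]O)=[O:10]`. As a synthetic chemist I read both the same way: find the atoms that change partners, then see what is left standing. Each product holds the same atoms as its starting material, so both are rearrangements.

The first reaction starts from a small oxime. C8 carries a methyl group and is double-bonded to N11, and N11 carries a hydroxyl group. The third partner of C8 is C4, an alkene carbon with a methylene end on one side and an aldehyde group on the other. Two bonds change. C4-N11 forms and C8-C4 breaks. The whole alkene and aldehyde unit walks from carbon to nitrogen, along the double bond between C8 and N11, and that double bond stays drawn where it was. The methyl group and the hydroxyl group stay on their atoms. At the end N11 has three partners and a formal plus charge, and C8 is left with the methyl group, N11 and a formal minus charge. The oxime had neither of these formal charges. The hydrogens sit on the methyl group, the methylene end, the aldehyde carbon and the hydroxyl oxygen, and each stays there. What does the calculation make of a carbon group walking from carbon to nitrogen? Each barrier is counted from the minimum at the reactant end of the path; all stand at ωB97M-V/def2-TZVP on geometries from B3LYP-D3(BJ)/def2-SVP in the gas phase. A frequency calculation at B3LYP-D3(BJ)/def2-SVP gives the zero-point and thermal terms; the temperature is 298.15 K. From electronic energy to free energy, the first reaction's barrier in kcal/mol reads 74.2 (electronic energy), 71.2 (zero-point energy added), 71.2 (enthalpy), 71.8 (free energy, harmonic, 1 atm), 71.5 (free energy, low modes after Grimme, 1 M).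

The second reaction starts from an amino acid. C5 is the carbon of the carboxylic acid group, with O6 as its carbonyl oxygen and a hydroxyl group beside it. Next along is the carbon that bears the amino group. Beyond it stands C3, a carbon with four partners: the amino-bearing carbon, a methyl group, the hydroxyl oxygen O10 with its hydrogen H10, and C2, the methylene carbon of a hydroxymethyl group. C2-C5 forms and O6-H10 forms. C3-C2 breaks and O10-H10 breaks. C3-O10 rises to a double bond and C5-O6 drops to a single bond. Read as a movement, the hydroxymethyl group leaves C3 and lands on C5, and H10 crosses from O10 to O6. C2, C3, O10, H10, O6 and C5 are the reacting atoms, and at the transition state they form a ring of six atoms. At the end C3 is a ketone carbon with O10 as its carbonyl oxygen. C5 now carries two hydroxyl groups, the hydroxymethyl group and the amino-bearing carbon, and the acid group is gone. Elsewhere the hydrogens sit on the methyl group, the methylene carbon, the hydroxyl oxygen of the hydroxymethyl group, the amino nitrogen and the carbon that bears it, and these stay put. The second reaction's barrier in kcal/mol: electronic energy 73.9; with zero-point energy 69.7; enthalpy 69.8; free energy (harmonic, 1 atm) 70.5; free energy (low modes after Grimme, 1 M) 69.8. From 1 atm to 1 M neither free-energy barrier moves: in each reaction one species becomes one saddle point. Apart from the standard state, the last step moves the first reaction's barrier by -0.3 and the second's by -0.7 kcal/mol: the low modes' treatment after Grimme.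

Both drawings carry a carbon group from one atom to another. In the first reaction the group lands on the nitrogen right beside the carbon it left. In the second reaction it lands on a carbon two bonds away from the one it left, with the amino-bearing carbon standing between them. The atom that gives up the group ends up changed in both: a carbon with a formal minus charge in the first reaction, a ketone carbon in the second reaction. The atom that takes the group changes too: a nitrogen with a formal plus charge in the first reaction, a carbon with two hydroxyl groups in the second reaction. An oxime and an aldehyde group stand in the first reaction's drawing; an amino group, a carboxylic acid group and alcohols stand in the second reaction's.

Now the two rearrangements side by side: in the second reaction a hydrogen is among the atoms whose bonds form or break, in the first reaction none is; both start from one molecule and end as one; the two are paired because their electronic barriers lie within 5.0 kcal/mol, their heavy atoms within three, they share no molecule and are not of one class. The two barriers, within 1.0 kcal/mol of each other in electronic energy, lie 1.7 kcal/mol apart in free energy (low modes after Grimme, 1 M), the first reaction's the higher. Zero-point energy gives +1.2, the step to enthalpy -0.1, the step to free energy -0.1 and the last step +0.4 kcal/mol to the first reaction's barrier less the second's: in sum +1.4 kcal/mol, from +0.3 kcal/mol in electronic energy to +1.7 kcal/mol in free energy (low modes after Grimme, 1 M); a plus raises the first reaction's barrier against the second's. No other step moves the gap as far as zero-point energy does; among pairs of this kind (a hydrogen at the changing bonds in one reaction alone; both from one molecule to one) chosen as this one is, computed alike, in which one step leads at all, it is that step in 74 of every 100. Adding zero-point energy moves the second reaction's barrier by -4.2 and the first reaction's by -3.0 kcal/mol: the second reaction's step is the lower.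

O10-H10 is the hydroxyl bond on C3 of the amino acid as drawn, next to the methyl group and the hydroxymethyl group. Before anything changes the first reaction has seven bonds to hydrogen as drawn, the second eleven. The first reaction has seven modes above 2,500 cm-1 in the reactant and seven at the saddle point; the second has eleven and ten; in both the first count equals the number of bonds to hydrogen atoms; O10-H10, the one bond to hydrogen that breaks in the second reaction, stands beside one such mode that is missing at its saddle point; the first reaction has no bond to hydrogen that breaks and keeps every such mode. The modes above 2,500 cm-1 move the first reaction's barrier by -0.2 and the second's by -5.4 kcal/mol: the second reaction's part is the lower; all other modes together move the first's by -2.8 and the second's by +1.2 kcal/mol. In this pair, as in 79 of 100 of its kind, the lower zero-point step is that of the reaction with a hydrogen among the atoms whose bonds form or break; here every pair of the kind is counted, whichever step leads, and only the two zero-point steps are compared. Stretches of bonds to hydrogen make up the modes above 2,500 cm-1; the second reaction's saddle point has one such stretch fewer than the reactant, that of the bond to hydrogen that breaks, and that stretch's zero-point energy comes off the barrier; all other modes together close again 4.0 kcal/mol of the gap of 5.2 kcal/mol that the modes above 2,500 cm-1 put between the two zero-point steps.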